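Look at the drawing before anything else: `CC[c:7]1[n:1][n:4][n:6](-c2ccccc2)[n:5]1>>CC[C:7]#[N+:5][N-:6]c1ccccc1.[N:1]#[N:4]`. What sits on the reacting atoms? C7 carries an ethyl group, bonded through its methylene carbon, and N6 carries a phenyl group; N1, N4 and N5 carry no substituent. The step drawn here, read from left to right, is a loss of dinitrogen from a 2-substituted tetrazole to a nitrile imine. The ring of the reactant, `CC[c:7]1[n:1][n:4][n:6](-c2ccccc2)[n:5]1`, has five members, one carbon and four nitrogens. Which atoms are neighbours? Going round, C7 is bonded to N1, N1 to N4, N4 to N6, N6 to N5, and N5 back to C7. Now turn to the product side, where you find two molecules. One is `[N:1]#[N:4]`, made of N1 and N4 alone. The other is `CC[C:7]#[N+:5][N-:6]c1ccccc1`, an open chain of C7, N5 and N6, with a formal positive charge on N5 and a formal negative charge on N6. Which bonds are gone? C7-N1 breaks and N6-N4 breaks, and these are the two ring bonds that tie N1 and N4 to the rest. Does any pair of atoms meet for the first time? None does: each pair bonded on the product side is already bonded in the ring. What you see as new on the product side is the triple bond drawn in C7-N5 and in N4-N1.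

By reaction energy is meant the difference between the separate, relaxed molecules of the two sides; the geometries come from B3LYP-D3(BJ)/def2-SVP and stay the same at both levels; all energies are electronic energies in the gas phase. At B3LYP-D3(BJ)/def2-SVP this step's reaction energy is 21.5 kcal/mol; at B3LYP-D3(BJ)/def2-TZVP it is 14.6 kcal/mol: a shift of -6.9 kcal/mol. Over 274 counted steps of this class, the same change of level shifts the reaction energy by -7.1 kcal/mol in the median, by -7.6 kcal/mol to -6.4 kcal/mol in eight of ten; this step, one of those counted, lies inside that span. For a further step of this class, take 7.1 kcal/mol off its reaction energy at B3LYP-D3(BJ)/def2-SVP to estimate the one at B3LYP-D3(BJ)/def2-TZVP, usually to within 0.7 kcal/mol, that span's farthest reach from its median; what the margin covers is the shift's spread among the counted steps, not the error of either level. On this step: 21.5 kcal/mol less 7.1 kcal/mol gives 14.4 kcal/mol; at B3LYP-D3(BJ)/def2-TZVP the calculation gives 14.6 kcal/mol, 0.2 kcal/mol away, inside the margin.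

How often such an estimate holds was counted on some computed cases of the class; for further cases it may hold less often.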